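`C[C:3](=[CH2:7])[CH-:1][N+:9]#[C:5]c1c(F)c(F)c(F)c(F)c1F`

A: C5 carries a pentafluorophenyl ring and C7 is a bare methylene end, with a methyl group on its neighbour C3: `C[C:3](=[CH2:7])[CH-:1][N+:9]#[C:5]c1c(F)c(F)c(F)c(F)c1F>>C[C:3]1=[CH:1][N:9]=[C:5](c2c(F)c(F)c(F)c(F)c2F)[CH2:7]1`.

B: What lies between those two ends?

A: The chain runs through C3, C1 and N9, with a formal negative charge on C1 and a formal positive charge on N9.

B: Which bonds change as drawn?

A: C5-C7 forms, C1-C3 rises to a double bond, C5-N9 drops from a triple to a double bond and C3-C7 drops to a single bond. The product holds a five-membered ring.

B: So what do we call the step?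

A: The step drawn here, read from left to right, is a 1,5-electrocyclisation of a C-vinyl nitrile ylide.

B: How high is the barrier, and how many numbers can claim that name?

A: Unless the sentence names something else, read every energy as electronic energy at ωB97M-V/def2-TZVP on geometries from B3LYP-D3(BJ)/def2-SVP in the gas phase and every barrier as measured from the reactant at its lowest located minimum. The ring closure meets an 11.3 kcal/mol barrier in electronic energy above the reactant at its lowest located minimum at ωB97M-V/def2-TZVP//B3LYP-D3(BJ)/def2-SVP in the gas phase.

B: What happens once zero-point energy comes in?

A: The saddle point then stands at a 10.7 kcal/mol barrier in electronic energy with zero-point energy above the reactant at its lowest located minimum at ωB97M-V/def2-TZVP//B3LYP-D3(BJ)/def2-SVP in the gas phase.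

B: And enthalpy?

A: That kind of energy yields a 10.3 kcal/mol barrier in enthalpy above the reactant at its lowest located minimum at ωB97M-V/def2-TZVP//B3LYP-D3(BJ)/def2-SVP in the gas phase.

B: Free energy next, with both treatments of the low modes.

A: The calculation has a 10.8 kcal/mol barrier in free energy (harmonic, 1 atm) above the reactant at its lowest located minimum at ωB97M-V/def2-TZVP//B3LYP-D3(BJ)/def2-SVP in the gas phase, and beside it a 10.9 kcal/mol barrier in free energy (low modes after Grimme, 1 atm) above the reactant at its lowest located minimum at ωB97M-V/def2-TZVP//B3LYP-D3(BJ)/def2-SVP in the gas phase.

B: What does the standard state change?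

A: The standard state is the reference concentration or pressure to which the free energy of a dissolved species refers. On the molar standard state stand a 10.8 kcal/mol barrier in free energy (harmonic, 1 M) above the reactant at its lowest located minimum at ωB97M-V/def2-TZVP//B3LYP-D3(BJ)/def2-SVP in the gas phase and a 10.9 kcal/mol barrier in free energy (low modes after Grimme, 1 M) above the reactant at its lowest located minimum at ωB97M-V/def2-TZVP//B3LYP-D3(BJ)/def2-SVP in the gas phase.

B: Now keep the geometries and change the level.

A: One set of structures, the saddle point and the minima on both sides as optimised at B3LYP-D3(BJ)/def2-SVP, gives a barrier in electronic energy above the reactant at its lowest located minimum in the gas phase of 14.2 kcal/mol at B3LYP-D3(BJ)/def2-SVP, 13.8 kcal/mol at M06-2X/6-311+G(d,p), 14.6 kcal/mol at M06-2X/def2-TZVP, 13.2 kcal/mol at PBE0-D3(BJ)/def2-SVP and 11.3 kcal/mol at ωB97M-V/def2-TZVP.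

B: Take the shifts one at a time.

A: Set against B3LYP-D3(BJ)/def2-SVP, M06-2X/6-311+G(d,p)//B3LYP-D3(BJ)/def2-SVP moves the barrier, counted from the reactant at its lowest located minimum, by 0.4 kcal/mol: the two values count as about the same; both barriers are in electronic energy in the gas phase.

B: And with the other basis set?

A: Set against B3LYP-D3(BJ)/def2-SVP, M06-2X/def2-TZVP//B3LYP-D3(BJ)/def2-SVP moves the barrier, counted from the reactant at its lowest located minimum, by 0.4 kcal/mol: the two values count as about the same; both barriers are in electronic energy in the gas phase.

B: The remaining functional?

A: Set against B3LYP-D3(BJ)/def2-SVP, PBE0-D3(BJ)/def2-SVP//B3LYP-D3(BJ)/def2-SVP moves the barrier, counted from the reactant at its lowest located minimum, by 1.0 kcal/mol: the two values count as about the same; both barriers are in electronic energy in the gas phase.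

B: What do the solvent models do?

A: At B3LYP-D3(BJ)/def2-SVP, in electronic energy, a conductor-like polarizable continuum model of acetonitrile in place of the gas phase moves the barrier, counted from the reactant at its lowest located minimum, by 0.8 kcal/mol: the two values count as about the same. At B3LYP-D3(BJ)/def2-SVP, in electronic energy, the SMD (solvation model based on density) continuum model of acetonitrile in place of the gas phase moves the barrier, counted from the reactant at its lowest located minimum, by 0.6 kcal/mol: the two values count as about the same.

B: And the second solvent?

A: At B3LYP-D3(BJ)/def2-SVP, in electronic energy, a conductor-like polarizable continuum model of toluene in place of the gas phase moves the barrier, counted from the reactant at its lowest located minimum, by 0.4 kcal/mol: the two values count as about the same. At B3LYP-D3(BJ)/def2-SVP, in electronic energy, the SMD (solvation model based on density) continuum model of toluene in place of the gas phase moves the barrier, counted from the reactant at its lowest located minimum, by 0.3 kcal/mol: the two values count as about the same.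

B: Where does the step lead?

A: The ring closure has a reaction energy that comes to -42.7 kcal/mol in electronic energy between the minima at the two ends of the path at B3LYP-D3(BJ)/def2-SVP in the gas phase. The path shows a reaction energy that comes to -49.7 kcal/mol in electronic energy between the minima at the two ends of the path at ωB97M-V/def2-TZVP//B3LYP-D3(BJ)/def2-SVP in the gas phase.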